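Which bonds have to be made and broken when these two molecules join, in `CC(C)[C:3]#[N+:1][O-:2].C[C:8](Br)=[CH2:5]>>CC(C)[C:3]1=[N:1][O:2][CH2:5][C@@:8]1(C)Br`?

Two bonds have to be made, C3-C8 and O2-C5. As drawn, from left to right, this step is a 1,3-dipolar cycloaddition of a nitrile oxide to an alkene.

Start with the nitrile oxide. Its carbon C3 carries an isopropyl group and is drawn with a triple bond to N1. N1 bears a formal positive charge and is joined by a single bond to O2, which bears a formal negative charge. That gives a chain of three atoms, C3, N1 and O2, with a carbon at one end and an oxygen at the other, and these two ends are the atoms that take up the new bonds.

The alkene brings the other two atoms. C8 carries a bromine atom and a methyl group, C5 is a methylene end, and a double bond joins them. Each of these carbons takes one new bond. As drawn, C8, the carbon with the bromine and the methyl group, bonds to C3, and the methylene end C5 bonds to O2.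

Nothing is broken outright in the drawn structures. C3-N1 drops to a double bond, and C8-C5 drops to a single bond. N1 and O2 stay joined by a bond drawn single on both sides, and the drawn product carries no formal charges.

The product has a new ring of five atoms, in the drawn order C3, N1, O2, C5, C8. C8 now bears four different groups and is drawn with one defined configuration.

B3LYP-D3(BJ)/def2-SVP, gas phase, for energies, geometries and harmonic frequencies alike; in this class two molecules meet at the saddle point, and both barriers count from the separated molecules. Vibrations keep half a quantum each even at absolute zero: the zero-point energy; its change on the way to the saddle point goes into the barrier. 11.3 kcal/mol in electronic energy, 12.1 kcal/mol with zero-point energy: a correction of +0.8 kcal/mol. 1,460 reactions of the class are counted: their median correction is +0.8 kcal/mol, and four of five run from +0.2 kcal/mol to +1.2 kcal/mol. Among these reactions a correction of +0.8 kcal/mol brought the electronic barrier to the one with zero-point energy, within a margin of 0.6 kcal/mol, in at least four cases in five. Here: 12.1 kcal/mol by the sum, 12.1 kcal/mol by the calculation: 0.0 kcal/mol apart, inside the margin.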